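Let us put the step on the board: `C1([C@H]2N(C(N([C@@H](C=1)C(N)=O)C2)=O)O[C@@H](C([O-:2])=O)F)C.[CH2:3](C=C)[Br:6]>>C(=C)[CH2:3][O:2]C(=O)[C@H](ON1[C@@H]2C(=C[C@H](N(C1=O)C2)C(N)=O)C)F.[Br-:6]`. O2-C3 forms and C3-Br6 breaks. O2 belongs to the carboxylate of the substrate, on a carbon that also bears fluorine and an oxygen, and C3 is the methylene carbon of the allyl bromide, bonded to Br6. In the products O2 carries the allyl group, and Br6 stands alone as bromide. The formal negative charge sits on the carboxylate in the substrate and on Br6 in the products. The step is a displacement of halide from an alkyl halide by a carboxylate.

Now, how high is the barrier of this step? One saddle point can carry several numbers, all correct, so which one are we quoting, and what changes when we change the kind of energy or the zero of the count?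

One convention for the board: the zero is the isolated molecules, in gas-phase electronic energy, except where stated. The neural network potential OrbMol v2 yielded the energies and coordinates. On this convention the calculation gives the step a barrier of 3.2 kcal/mol in electronic energy above the separated molecules. The path was traced from a single starting conformer.

Next we go from bare electronic energy to free energy. We treat the low modes after Grimme: each vibration's entropy lies between that of a harmonic oscillator and that of a free rotor, the softer vibrations sitting closer to the rotor, while zero-point energy and enthalpy stay harmonic. The same saddle point now carries a barrier of 16.7 kcal/mol in free energy (1 atm, 298 K, Grimme's treatment of low modes) above the separated molecules. Free energy in place of electronic energy raises the barrier counted from the separated molecules by 13.5 kcal/mol.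

And where do we put the zero, with two partners on the board? Counting from the pair in contact, we write a barrier of 15.6 kcal/mol in electronic energy above the complex of the two partners. From the complex of both partners the electronic barrier is 12.4 kcal/mol higher than from the separated molecules. With that same zero, the saddle point carries a barrier of 16.5 kcal/mol in free energy above the two partners' complex. The potential approximates ωB97M-V/def2-TZVPD.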